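At the reactant end of the path stand two molecules, and the reaction as drawn links them: `O=C1CC[N+:7](=[CH2:1])[N-:2]1.CN(C)C(=O)[CH:4]=[CH2:8]>>CN(C)C(=O)[C@H:4]1[N:2]2C(=O)CC[N:7]2[CH2:1][CH2:8]1`

As drawn, from left to right, this step is a 1,3-dipolar cycloaddition of an azomethine imine to an alkene.

The one molecule, `[CH2:1]=[N+:7]1CCC(=O)[N-:2]1`, is a five-membered ring with two adjacent nitrogens, a carbonyl group and two methylene groups in it. N2 carries the formal negative charge and is bonded to the carbonyl carbon of the ring. N7 carries the formal positive charge and holds the methylene carbon C1, outside the ring, through a double bond. The other molecule, `[CH2:8]=[CH:4]C(=O)N(C)C`, has its double bond between C4 and C8. C8 is a methylene end, and C4 bears the dimethylamide group.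

The right-hand side of the drawing has C1 bonded to C8 and N2 bonded to C4. So two bonds form, C1-C8 and N2-C4. C1-N7 drops to a single bond, and so does C8-C4. In the drawn product two five-membered rings share both nitrogens. What stands open is the order in which the two new bonds change, where the transition state lies on the path, and how high it stands.

The setting, unless another is named: electronic energy, B3LYP-D3(BJ)/def2-SVP, the gas phase, with a barrier measured from the complex of the two partners. The charges are IAO charges and the bond orders are of Wiberg's kind, in the IAO basis. The atoms to watch are C1 with C8, and N2 with C4. 3% into the stretch of the path in which the bonds change, the electronic energy at B3LYP-D3(BJ)/def2-SVP in the gas phase stands at 3.2 kcal/mol above the complex of the two partners; C1-C8 is 2.61 Å long (bond order 0.09), N2-C4 is 2.69 Å long (0.06).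

Do C1-C8 and N2-C4 change together or one after the other? Along the path C1-C8 changes before N2-C4. C1-C8 has made half of its change by 37% of the stretch of the path in which the bonds change, and N2-C4 has made half of its change by 66% of that stretch. The path has a single stage.

Where on the path does the transition state lie? The transition state comes at 36% of the stretch of the path in which the bonds change. The optimised structure there is endo, with the carbonyl of the dimethylamide group s-cis to the C4-C8 double bond.

How high is that transition state? The calculation arrives at a barrier that comes to 9.9 kcal/mol above the complex of the two partners, in electronic energy at B3LYP-D3(BJ)/def2-SVP in the gas phase. Beside it stands a barrier that comes to 13.9 kcal/mol above the complex of the two partners, in electronic energy at ωB97M-V/def2-TZVP//B3LYP-D3(BJ)/def2-SVP in the gas phase.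

How far have the two new bonds come at the transition state? At the transition state, C1-C8 is further along than N2-C4. Early or late is judged here by the bond orders: on average the two forming bonds have come 35% of their way at the transition state (early under 40%, late over 60%), which makes it early; the place on the way, in per cent of the stretch, is a second measure. The atoms to look at once more are C1, C8, N2 and C4. 36% into the stretch of the path in which the bonds change, the electronic energy at B3LYP-D3(BJ)/def2-SVP in the gas phase stands at 9.9 kcal/mol above the complex of the two partners; C1-C8 is 2.02 Å long (bond order 0.49), N2-C4 is 2.44 Å long (0.23).

At 36% of that stretch the path is not yet at its end: the energy there lies 34.9 kcal/mol above the minimum at the product end of the path. The calculation gives a reaction energy that comes to -25.0 kcal/mol between the minima at the two ends of the path, in electronic energy at B3LYP-D3(BJ)/def2-SVP in the gas phase.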